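The groups around the reacting atoms can be read straight off the drawing of this step: `CC(=O)Oc1cc[c:7]([O:9]/[C:8](C(F)(F)F)=[N:3]/C)cc1>>CC(=O)Oc1cc[c:7]([N:3](C)[C:8](C(F)(F)F)=[O:9])cc1`. As drawn, from left to right, this step is a Chapman rearrangement. On the left, C7 is a carbon of a benzene ring, and it carries O9. The two ring carbons next to C7 each bear a hydrogen, and the ring position opposite C7 holds an acetyloxy group, an acetate ester joined to the ring through its oxygen. O9 links C7 to C8 by two single bonds. C8 carries a trifluoromethyl group and is double-bonded to N3. N3 has a methyl group as its other substituent and has no bond to the ring. The reactant is an aryl imidate: C8 bears oxygen, nitrogen and the trifluoromethyl group.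

Four bonds change among these atoms. C7-N3 forms, a new bond from the ring to nitrogen. C7-O9 breaks, and the ring parts from oxygen. O9-C8 rises to a double bond, and C8-N3 drops to a single bond. The acetyloxy group, the trifluoromethyl group and the methyl group stay on the atoms that carry them. The product, `CC(=O)Oc1cc[c:7]([N:3](C)[C:8](=[O:9])C(F)(F)F)cc1`, is a tertiary amide: N3 now bears the ring, the methyl group and C8, and C8 bears O9 as its carbonyl oxygen beside the trifluoromethyl group.

Electronic energies in the gas phase, barriers from the reactant at its lowest located minimum; both levels on geometries from B3LYP-D3(BJ)/def2-SVP. At B3LYP/def2-SVP this step's barrier is 44.7 kcal/mol, at B3LYP-D3(BJ)/def2-SVP 44.2 kcal/mol: a move by -0.5 kcal/mol. Over 117 steps of the class, computed alike, that change has a median of -0.3 kcal/mol; its middle eight tenths run from -1.6 kcal/mol to +0.2 kcal/mol: this step lies inside that span. Between B3LYP/def2-SVP and B3LYP-D3(BJ)/def2-SVP the class's median move is small, -0.3 kcal/mol: on a next step of this class computed alike it is the allowance that counts: 1.3 kcal/mol around the barrier at B3LYP/def2-SVP with the median added, as in eight of ten or more of these steps. For this step too the sum came within the allowance: 44.4 kcal/mol, 0.2 kcal/mol from its barrier at B3LYP-D3(BJ)/def2-SVP; with nothing added the two barriers lie 0.5 kcal/mol apart; this step is one of the 117 steps counted.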